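`CN(C)C(=O)c1cccc[c:3]1[O:1][C:2](C)=[S:6]`

What exactly do people mean by the barrier of this step, and is there only one number for it?

Start with the bonds: C3-S6 is the bond to make and C3-O1 the bond to break, and the drawing holds both of them: `CN(C)C(=O)c1cccc[c:3]1[O:1][C:2](C)=[S:6]>>CN(C)C(=O)c1cccc[c:3]1[S:6][C:2](C)=[O:1]`. Read it from left to right. C3 is the ring carbon that carries O1 on the left and S6 on the right, and the dimethylamide group stands on the ring carbon next to it. Around C2, O1-C2 rises to a double bond and C2-S6 drops to a single bond, while C2 stays bonded to both O1 and S6 on either side of the arrow.

As drawn, from left to right, this step is a 1,3 shift of an aryl group from oxygen to sulfur in O-aryl thiono compounds.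

Your question breaks into three smaller ones, and each stays open until we reach it. How high does the saddle point stand? From which point is that height counted? And how does the figure move when the same geometries are treated at other levels?

A height needs a convention, so let us fix one. Here the level is ωB97M-V/def2-TZVP//B3LYP-D3(BJ)/def2-SVP in the gas phase, energies are told in electronic energy and a barrier is measured from the reactant at its lowest located minimum, save where something else is named. With that agreed, the calculation gives a barrier of 45.1 kcal/mol at ωB97M-V/def2-TZVP//B3LYP-D3(BJ)/def2-SVP in the gas phase, in electronic energy, above the reactant at its lowest located minimum.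

Now the starting point. Only one molecule reacts here, so no separated partners come into the count. We have just counted from the minimum named in the convention. The path itself also ends, on the reactant side, in a minimum, and that is a starting point of its own. Counted from there, the same saddle point has a barrier of 43.5 kcal/mol at ωB97M-V/def2-TZVP//B3LYP-D3(BJ)/def2-SVP in the gas phase, in electronic energy, above the minimum at the reactant end of the path.

Next, hold the geometries still and change the level at which their energies are evaluated. The barrier in electronic energy above the reactant at its lowest located minimum in the gas phase, always with the saddle point and the minima on both sides as optimised at B3LYP-D3(BJ)/def2-SVP, comes to 43.2 kcal/mol at B3LYP-D3(BJ)/def2-SVP, 47.7 kcal/mol at M06-2X/6-311+G(d,p), 48.5 kcal/mol at M06-2X/def2-TZVP, 47.3 kcal/mol at ωB97X-D/def2-SVP and 45.1 kcal/mol at ωB97M-V/def2-TZVP. The reference for a shift is the geometry's own level. Against it, from B3LYP-D3(BJ)/def2-SVP to M06-2X/6-311+G(d,p)//B3LYP-D3(BJ)/def2-SVP the barrier, counted from the reactant at its lowest located minimum, rises by 4.5 kcal/mol; both barriers are in electronic energy in the gas phase. Next, from B3LYP-D3(BJ)/def2-SVP to M06-2X/def2-TZVP//B3LYP-D3(BJ)/def2-SVP the barrier, counted from the reactant at its lowest located minimum, rises by 5.3 kcal/mol; both barriers are in electronic energy in the gas phase. Then from B3LYP-D3(BJ)/def2-SVP to ωB97X-D/def2-SVP//B3LYP-D3(BJ)/def2-SVP the barrier, counted from the reactant at its lowest located minimum, rises by 4.1 kcal/mol; both barriers are in electronic energy in the gas phase.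

That leaves the other end of the path. Where does the step lead? The step has a reaction energy of -13.0 kcal/mol at ωB97M-V/def2-TZVP//B3LYP-D3(BJ)/def2-SVP in the gas phase, in electronic energy, between the minima at the two ends of the path. The same path has a reaction energy of -11.4 kcal/mol at B3LYP-D3(BJ)/def2-SVP in the gas phase, in electronic energy, between the minima at the two ends of the path.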